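The forecaster could see the two reactants, `C/C=C/C` and `C=NCC`, the single product `C=CC(C)N(C)CC`, and the list of bonds that change. It could see no energy, no distance and no bond order from any calculation. With labels the step is `C/[CH:2]=[CH:3]/[CH3:1].CC[N:4]=[CH2:9]>>CC[N:4]([CH3:9])[CH:2](C)[CH:3]=[CH2:1]`.

The drawn structures fix the bookkeeping. H1 sits on the methyl carbon C1 of the butene. In the product it sits on C9, the methylene carbon of the imine. So C1-H1 breaks and C9-H1 forms. The nitrogen N4, which bears an ethyl group, is joined in the product to C2, a carbon that bears a methyl group; N4-C2 forms. C2-C3 drops to a single bond, C1-C3 rises to a double bond, and C9-N4 drops to a single bond. The atoms C1, H1, C9, N4, C2 and C3 make up a ring of six at the saddle point.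

The forecaster reasoned that the hydrogen goes to the carbon of the imine where the nitrogen would be the better place for it. It thought that the lone pair on nitrogen would give no help to the hydrogen transfer. The forecaster judged neither partner to be polarised enough for an easy reaction, and it expected a slow step with a barrier to suit. The forecaster argued that the bonds won outweigh those given up, and it expected this to pull the transition state toward the reactant side. It thought that the awkward joining of N4 to C2 would push it back, so that a central transition state was the guess. For the geometry, the forecaster pictured the hydrogen as about equally shared between C1 and C9. The bond between the two heavy atoms was expected to be the less developed one, and its distance was guessed long.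

The geometry comes first. The saddle point of the calculation shows lengths of 1.71 Å for C9-H1 and 1.58 Å for N4-C2 and 1.23 Å for C1-H1 at the transition state. How far these distances stand for bonding is a matter of bond orders, and here the charges are IAO charges and the bond orders are of Wiberg's kind, in the IAO basis, at B3LYP-D3(BJ)/def2-SVP on the data set's geometries. The calculation gives a bond order of 0.80 for N4-C2 at the transition state, beside a bond order of 0.27 for C9-H1 and a bond order of 0.68 for C1-H1. As shares of the whole change: N4-C2 has made 82% of its change in bond order, and C9-H1 has made 28% of its change in bond order. For the bond that is given up, C1-H1 has made 29% of its change in bond order. On the two bonds to hydrogen: at the transition state, C1-H1 and C9-H1 are about equally far along. Over all three, on average the three forming and breaking bonds stand at 46% of their change in bond order at the transition state. The three bonds of the ring that only change their order are described by a bond order of 1.28 for C1-C3, a bond order of 1.13 for C2-C3 and a bond order of 1.38 for C9-N4. The calculation puts a charge of 0.09 e on H1, with a charge of -0.35 e on C1 and a charge of -0.26 e on C9 on its two carbon neighbours.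

Now the energies, for which a convention is needed: barriers are counted from the separate reactants, each as the data set optimised it on its own; unless something else is named they are given in electronic energy, in the gas phase, at B3LYP-D3/TZVP. The energies are the RGD1 data set's own, at B3LYP-D3/TZVP; the set assigned the saddle point to this reaction with a trained classifier and reports no path followed from it at a DFT level; bond orders and charges are ours, at B3LYP-D3(BJ)/def2-SVP on the data set's geometries. The calculation gives a barrier of 37.0 kcal/mol in electronic energy at B3LYP-D3/TZVP in the gas phase (above the separate reactants, each as the data set optimised it on its own). Between the two sides it gives a reaction energy in electronic energy at B3LYP-D3/TZVP in the gas phase (between the molecules of the two sides, each as the data set optimised it on its own) that comes to -7.1 kcal/mol. For the back reaction there is a reverse barrier in electronic energy at B3LYP-D3/TZVP in the gas phase (above the product as the data set optimised it on its own) that comes to 44.1 kcal/mol.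

The verdicts come item by item. On the height of the barrier: the blind forecast of 32.0 kcal/mol for the barrier in electronic energy at B3LYP-D3/TZVP in the gas phase (above the separate reactants, each as the data set optimised it on its own) came out 5.0 kcal/mol too low. On the bond from H1 to the imine carbon: the blind forecast of 1.40 Å for C9-H1 at the transition state came out 0.31 Å too short. On the bond between the two heavy atoms: the forecast of 2.10 Å for N4-C2 came out 0.52 Å too long. On the position of the saddle point: the blind forecast that the transition state would be central holds: this is a central transition state.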